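Let us begin with what the forecaster had on the board: the structures, the bonds that change, the level and the medium, and nothing of what the calculation found. We write the step down as it was given: `N1(S(c2[c:6](c(Cl)cc(Cl)c2)[O-:7])(=O)=O)[C@@H](CCC1)c1n[nH]nn1.[CH3:4][Br:9]>>n1[nH]nnc1[C@@H]1CCCN1S(=O)(c1cc(cc([c:6]1[O:7][CH3:4])Cl)Cl)=O.[Br-:9]`. What happens here is a halide displacement at carbon by an aryloxide.

Reading the drawing, O7 carries the negative charge and sits on C6 of a benzene ring. That ring also bears two chlorines and a sulfonyl group, and the sulfonyl group stands on a carbon next to C6. C4 is the methyl carbon and holds Br9. Two bonds are in play: O7-C4 forms and C4-Br9 breaks.

What can be made of that much? We take the forecaster's reasoning as it came. The forecaster reasoned that the ring and its chlorines and sulfonyl group would drain the charge from O7. It judged this oxygen a weak nucleophile for an anion. It thought that charge would have to gather again on the departing bromide. A delocalised oxide should then face a clearly larger barrier than a localised alkoxide. The forecaster expected a limited driving force because the stabilised oxide would give up less. The forecaster pictured a fairly central transition state, with the forming bond well above its final length and the breaking bond clearly stretched. It guessed a value for the barrier and one length for each of the two bonds at the saddle point.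

Now to the calculation. The origin of structures and energies is a neural network potential, OrbMol v2. Barriers count from the complex of both partners, as gas-phase free energy (1 atm, 298 K, low modes after Grimme), unless noted.

How high is the step? The calculation yields a 17.2 kcal/mol barrier. The blind guess of 16.0 kcal/mol for the barrier lay 1.2 kcal/mol too low. The path started from one initial conformer.

Next we ask how far each bond has changed. GFN2-xTB gave the Wiberg bond orders and the charges. We put up a bond order of 0.29 for O7-C4 at the transition state beside a bond order of 0.58 for C4-Br9. On the aryl side of the oxygen we find a bond order of 1.37 for C6-O7.

Last come the distances, and for those we set the pictures side by side. The two outer pictures give C4-Br9 at 1.96 Å in the path's first minimum and O7-C4 at 1.45 Å at the product end of the path. Now the middle picture, beginning with the carbon-oxygen bond: the computed structure shows O7-C4 at 1.99 Å at the saddle. The guess of 2.02 Å for O7-C4 lay 0.03 Å too long. The carbon-bromine bond comes next, with C4-Br9 at 2.42 Å in the transition structure. The forecast of 2.36 Å for C4-Br9 turned out 0.06 Å too short. The potential was fitted to ωB97M-V with def2-TZVPD.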